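`C[Si](C)(C)O[C:4]1=[C:7](C)[CH2:5][S@@:3](=O)[O:1][CH2:9]1`

The bonds change in a ring of six atoms, C4, C7, C5, S3, O1 and C9, in the step `C[Si](C)(C)O[C:4]1=[C:7](C)[CH2:5][S@@:3](=O)[O:1][CH2:9]1>>C[Si](C)(C)O[C:4]([C:7](C)=[CH2:5])=[CH2:9].O=[S:3]=[O:1]`. The step drawn here, read from left to right, is a retro-hetero-Diels-Alder loss of sulfur dioxide from a sultine to a diene. Before any number, what do the structures demand? C4 carries the trimethylsilyloxy group and C7 a methyl group, and these two carbons share the ring's double bond. C5 and C9 are the methylene ends, and S3 holds a second oxygen besides O1. Two bonds break, C5-S3 and C9-O1, and the drawing shows no new bond between separate atoms. Within the skeleton, C5-C7 rises to a double bond, C4-C9 rises to a double bond, and C7-C4 drops to a single bond. O1-S3 rises to a double bond.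

A sceptic needs to know several things here. How stretched are the two breaking bonds at the saddle point? Does the ring open in one stage or in two? Where does the saddle point lie between the two ends?

Begin with the distances. The path starts with C5-S3 measuring 1.89 Å at the reactant end of the path and C9-O1 measuring 1.45 Å. The saddle point has C5-S3 at 2.19 Å and C9-O1 at 2.00 Å at the transition state.

Distances alone leave the progress of each bond open. By bond order is meant the Wiberg bond order in the IAO basis, by charge the IAO charge, at B3LYP-D3(BJ)/def2-SVP. How far has each bond travelled in those terms? C5-S3 stands at 46% of its change in bond order at the transition state, and C9-O1 stands at 59% of its change in bond order. The two breaking bonds have made 53% of their change in bond order on average. What is left of each breaking bond? The bond order of C5-S3 at the transition state, 0.47, is larger than that of C9-O1, 0.39. The skeleton around them shows a C5-C7 bond order of 1.31 at the transition state, a C4-C9 bond order of 1.37 and a C7-C4 bond order of 1.35.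

Is this one event, and where does it stand? Along the path the bonds change in one stage, with a synchronicity of 0.88 at the transition state. As for its place between the ends, the transition state is central.

What happens to the charge on the two atoms of the carbon-oxygen bond? They begin with -0.57 e on O1 at the reactant end of the path and -0.07 e on C9. They then carry -0.70 e on O1 at the transition state and -0.16 e on C9.

Now the cost, and how firmly can it be stated? Barriers are counted from the reactant at its lowest located minimum; unless something else is named they are given in electronic energy, in the gas phase, at ωB97M-V/def2-TZVP//B3LYP-D3(BJ)/def2-SVP. In the calculation, the barrier in electronic energy above the reactant at its lowest located minimum in the gas phase, always with the saddle point and the minima on both sides as optimised at B3LYP-D3(BJ)/def2-SVP, comes to 18.0 kcal/mol at B3LYP-D3(BJ)/def2-SVP, 17.4 kcal/mol at B3LYP-D3(BJ)/6-31G(d), 14.6 kcal/mol at B3LYP-D3(BJ)/def2-TZVP, 23.9 kcal/mol at PBE0-D3(BJ)/def2-SVP and 24.0 kcal/mol at ωB97M-V/def2-TZVP. Does a surrounding continuum alter the picture? By the calculation, going from the gas phase to the SMD (solvation model based on density) continuum model of acetonitrile at B3LYP-D3(BJ)/def2-SVP, in electronic energy, moves the barrier, counted from the reactant at its lowest located minimum, by 0.2 kcal/mol, which counts as about the same.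

Where does the step end? The two products arrive at a reaction energy of 10.0 kcal/mol in electronic energy between the separate, relaxed molecules of the two sides at ωB97M-V/def2-TZVP//B3LYP-D3(BJ)/def2-SVP in the gas phase.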